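Question: how high is the barrier for moving the allyl group of `[CH2:3]=[CH:4][CH2:10][O:1][c:7]1cc[cH:6][c:9](-c2cc(F)cc(F)c2)[cH:2]1` from O1 to C2 to give `C=CC[C@@H]1C(=O)C=CC=C1c1cc(F)cc(F)c1`, and what does the transition state look like?

The forecaster thought at once of a sigmatropic shift of an allyl aryl ether. In the drawn reactant, O1 is bound to the ring carbon C7 and to the methylene end C10 of the allyl group, whose other end is C3. C2 is the ring carbon between C7 and C9, and C9 carries the difluorophenyl group. Across the step, O1-C10 breaks and C2-C3 forms; C7-O1 and C10-C4 rise to double bonds, while C4-C3 and C2-C7 drop to single bonds.

The forecaster reasoned that the bond-making at C2 would be intrinsically expensive, since the ring should lose its special stabilization as C2 goes from trigonal to tetrahedral. It argued that the boat should cost extra energy as well. It also expected the incoming allyl group to have to pass the twisted biaryl substituent on C9, and it thought that this passage would add to the cost. The forecaster judged the electronic effect of the difluorophenyl group to be minor beside that geometric cost. The forecaster concluded that these features should push the barrier up.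

For the geometry, one would expect a transition state with the carbon-oxygen bond well stretched and the new carbon-carbon bond still long. The forecaster assumed that the boat would hold the partners a little farther apart. The forecaster concluded that the transition state would be central.

Turning to the energies, the level is M06-2X/def2-TZVP//B3LYP-D3(BJ)/def2-SVP in the gas phase and the energies are given in enthalpy, unless something else is named; a barrier is counted from the minimum at the reactant end of the path. For the climb from the ether to the saddle point, the barrier in enthalpy above the minimum at the reactant end of the path in the gas phase, always with the saddle point and the minima on both sides as optimised at B3LYP-D3(BJ)/def2-SVP, comes to 34.9 kcal/mol at B3LYP-D3(BJ)/def2-SVP, 33.7 kcal/mol at B3LYP-D3(BJ)/6-31G(d), 32.9 kcal/mol at B3LYP-D3(BJ)/def2-TZVP, 37.1 kcal/mol at PBE0-D3(BJ)/def2-TZVP and 43.5 kcal/mol at M06-2X/def2-TZVP. The blind forecast of 39.5 kcal/mol for the barrier in enthalpy above the minimum at the reactant end of the path at M06-2X/def2-TZVP//B3LYP-D3(BJ)/def2-SVP in the gas phase came out 4.0 kcal/mol too low. For the whole step, the calculation has a 12.9 kcal/mol reaction energy in enthalpy between the minima at the two ends of the path at M06-2X/def2-TZVP//B3LYP-D3(BJ)/def2-SVP in the gas phase. As to its course, the path has a single stage.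

Now the geometry of the saddle point, where six atoms, O1, C7, C2, C3, C4 and C10, make up the boat. The forming bond ends as C2-C3 at 1.57 Å at the product end of the path, and the optimised saddle point holds C2-C3 at 2.26 Å at the transition state. The forecast of 2.38 Å for C2-C3 came out 0.12 Å too long, which counts as a hit. The breaking bond sets out as O1-C10 at 1.42 Å at the reactant end of the path and stands as O1-C10 at 2.19 Å at the transition state. The forecast of 2.22 Å for O1-C10 came out 0.03 Å too long, which counts as a hit.

For the electrons, charges are IAO charges and bond orders are Wiberg bond orders in the IAO basis, at B3LYP-D3(BJ)/def2-SVP. The oxygen goes from -0.33 e on O1 at the reactant end of the path to -0.46 e on O1 at the transition state. The departing methylene end goes from -0.04 e on C10 at the reactant end of the path to -0.15 e on C10 at the transition state. At the other end of the allyl group, the charge goes from -0.28 e on C3 at the reactant end of the path to -0.20 e on C3 at the transition state. The ring carbon under attack goes from -0.21 e on C2 at the reactant end of the path to -0.16 e on C2 at the transition state.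

The bonds at the saddle point come next, starting with C2-C3 with a bond order of 0.34 and O1-C10 with a bond order of 0.26. Around the oxygen end of the ring stand C7-O1 with a bond order of 1.46 and C2-C7 with a bond order of 1.18. The allyl part has C10-C4 with a bond order of 1.53 and C4-C3 with a bond order of 1.43. Further round the six-membered carbon ring stand C9-C2 with a bond order of 1.24 and C6-C9 with a bond order of 1.50.

How far have the two main bonds come? C2-C3 has made 37% of its change in bond order, and O1-C10 has made 73% of its change in bond order. The two forming and breaking bonds have made 55% of their change in bond order on average, and the calculation has a synchronicity of 0.67 at the transition state. The blind forecast that the transition state would be central holds: the saddle point is central.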